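What could the forecaster see, and what was hidden? It saw the drawn structures, the list of bonds that change, and the question; no energy and no distance had reached it. The reaction as drawn is `CC(=O)[C:2]#[N+:6][O-:9].CO/[CH:5]=[CH:7]/C#N>>CO[C@@H:5]1[O:9][N:6]=[C:2](C(C)=O)[C@H:7]1C#N`. To name the players: partner A is `CC(=O)[C:2]#[N+:6][O-:9]`, which bears C2, N6 and O9, and partner B is `CO/[CH:5]=[CH:7]/C#N`, which bears C5 and C7. C2 carries an acetyl group. C5 carries a methoxy group and C7 a cyano group. The bonds C2-C7 and O9-C5 form, so a ring closes, and the ring drawn in the product has five members.

From the structures the forecaster expected a single step in which both new bonds close. The forecaster reasoned that the methoxy group pushes electron density toward C7. It reasoned that the acetyl group leaves C2 as the electrophilic end of its partner and O9 as the nucleophilic end. The forecaster thought the carbon-carbon contact would be the main orbital contact, and it expected C2-C7 to be the shorter of the two distances at the transition state. On the energy, the forecaster argued that counting from the complex should add the complexation energy to the intrinsic barrier. It judged that the orbital pairing would be reasonably good, and it expected the cyano group to temper that. The forecaster pictured both new bonds as still long at the top, with the two partners still looking much like themselves.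

What has to be known at the outset? Whether the ring closure has a stop on the way; on that point the path runs in one stage. How wide are the gaps at the top? The optimised saddle point has C2-C7 at 2.20 Å at the transition state, against C2-C7 at 1.53 Å at the product end of the path. For this carbon-carbon distance, the blind forecast of 2.17 Å for C2-C7 at the transition state came out 0.03 Å too short, which counts as a hit. The other gap is O9-C5 at 2.32 Å, and the closed ring shows O9-C5 at 1.45 Å at the product end of the path. The blind forecast of 2.45 Å for O9-C5 at the transition state came out 0.13 Å too long, which counts as a hit.

Distances alone do not tell how much bonding there is, and that calls for a definition: by bond order is meant the Wiberg bond order in the IAO basis, by charge the IAO charge, at B3LYP-D3(BJ)/def2-SVP. With that measure, the bond order of C2-C7 at the transition state, 0.30, is larger than that of O9-C5, 0.20. As shares of the whole change, C2-C7 has made 32% of its change in bond order at the transition state, and O9-C5 has made 22% of its change in bond order. For the pair, the two forming bonds have made 27% of their change in bond order on average. Where does that place the saddle point along the way? Here the blind forecast that the transition state would be early holds: the transition state is early.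

What does reaching this geometry cost each molecule? A convention for the energies is needed before any answer: barriers are counted from the complex of the two partners; unless something else is named they are given in electronic energy, in the gas phase, at ωB97M-V/def2-TZVP//B3LYP-D3(BJ)/def2-SVP. Split into its parts, the 19.8 kcal/mol of electronic energy to distort partner A, the 7.4 kcal/mol of electronic energy to distort partner B and the electronic interaction energy of -19.4 kcal/mol between them add up to the barrier of 7.8 kcal/mol in electronic energy above the separated molecules at B3LYP-D3(BJ)/def2-SVP in the gas phase. And counted from the other starting point? There the calculation has a barrier in electronic energy above the complex of the two partners at B3LYP-D3(BJ)/def2-SVP in the gas phase that comes to 16.6 kcal/mol. Keep basis-set superposition in mind: with a double-zeta basis, partners that sit close use each other's basis functions, so the complex and the saddle point both come out a few kcal/mol too low relative to the separated molecules. Does a surrounding medium move the barrier? In one model, going from the gas phase to the SMD (solvation model based on density) continuum model of toluene at B3LYP-D3(BJ)/def2-SVP, in electronic energy, raises the barrier, counted from the separated molecules, by 2.1 kcal/mol; in another, going from the gas phase to the SMD (solvation model based on density) continuum model of acetonitrile at B3LYP-D3(BJ)/def2-SVP, in electronic energy, raises the barrier, counted from the separated molecules, by 2.0 kcal/mol. What lies at the far end of the path? The computed closure of the ring comes with a reaction energy of -37.0 kcal/mol in electronic energy between the minima at the two ends of the path at ωB97M-V/def2-TZVP//B3LYP-D3(BJ)/def2-SVP in the gas phase.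

One question remains: how high is the climb from the complex, and how much does the answer depend on the method? On fixed geometries, keeping the structures of the saddle point and of the minima on both sides as B3LYP-D3(BJ)/def2-SVP gave them, the barrier in electronic energy above the complex of the two partners in the gas phase is 16.6 kcal/mol at B3LYP-D3(BJ)/def2-SVP, 17.5 kcal/mol at B3LYP-D3(BJ)/def2-TZVP, 18.5 kcal/mol at M06-2X/6-31G(d), 19.6 kcal/mol at ωB97X-D/def2-SVP and 19.4 kcal/mol at ωB97M-V/def2-TZVP. On the height of that climb, the blind forecast of 13.5 kcal/mol for the barrier in electronic energy above the complex of the two partners at ωB97M-V/def2-TZVP//B3LYP-D3(BJ)/def2-SVP in the gas phase came out 5.9 kcal/mol too low.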